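Notes for later, one step only, and here it is as drawn: `C[N:3](C)Cc1ccoc1.N#C[CH2:4][Br:5]>>C[N+:3](C)(Cc1ccoc1)[CH2:4]C#N.[Br-:5]`.

The first thing the forecaster thought on seeing these structures was that N3 would attack C4 from the back side. Bromide would then leave as C4-Br5 lengthened.

The step drawn here, read from left to right, is a Menshutkin reaction (an amine with an alkyl halide). Partner A is `C[N:3](C)Cc1ccoc1`, which bears N3, and partner B is `N#C[CH2:4][Br:5]`, which bears C4 and Br5.

Reading the drawings first. N3 carries two methyl groups and a methylene arm that leads to a ring. The ring of partner A has five atoms, one of them oxygen. C4 carries the cyano group, two hydrogens and Br5. On the right-hand side N3 has four carbon neighbours and a formal positive charge, and Br5 stands alone as bromide. N3-C4 forms and C4-Br5 breaks, and those are the two bonds to follow.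

Back to the forecaster's line of thought. The forecaster judged that the ring-bearing arm would neither donate nor withdraw strongly. It reasoned that the lone pair on N3 should be about as available as in an ordinary tertiary amine. The forecaster reasoned that partner B should be activated. It argued that the cyano group would stabilise the partial negative charge at C4 during the displacement. The forecaster assumed that bromide would be a good leaving group. The forecaster expected the surrounding medium to stabilise the developing charge and to lower the barrier.

For the position of the saddle point, the forecaster reasoned that the ionic product would still lie uphill of the two neutral molecules in electronic energy. The forecaster concluded that the transition state would be central. At that point C4-Br5 should be stretched beyond its normal length. N3-C4 should still be longer than a finished single bond. The forecaster fixed one distance for each bond from what an activated alkyl bromide under attack by a tertiary amine should look like. The forecaster reasoned from the same points to one number for the barrier.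

Now the calculation. The path has a single stage.

Geometry next. The path ends with an N3-C4 distance of 1.51 Å at the product end of the path, and the optimised transition state has an N3-C4 distance of 2.25 Å at the transition state. The forecast of 2.05 Å for N3-C4 was 0.20 Å too short.

For the bond that breaks, the path starts with a C4-Br5 distance of 1.99 Å at the reactant end of the path, and the transition state has a C4-Br5 distance of 2.39 Å at the transition state. The forecast of 2.45 Å for C4-Br5 was 0.06 Å too long, which counts as a hit. The three reacting atoms make an angle N3-C4-Br5 of 171° at the transition state.

Now how far the two bonds have come. The bond orders are of Wiberg's kind, in the IAO basis and the charges are IAO charges, at B3LYP-D3(BJ)/ma-def2-SVP (with p functions on hydrogen). The transition state carries N3-C4 with a bond order of 0.30 at the transition state and C4-Br5 with a bond order of 0.53. N3-C4 has made 30% of its change in bond order, and C4-Br5 has made 45% of its change in bond order. The two forming and breaking bonds have made 37% of their change in bond order on average. As for the position along the path, the blind forecast that the transition state would be central does not hold: the saddle point is early.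

Charges on the two end atoms. The path starts with Br5 with a charge of -0.07 e at the reactant end of the path, and the transition state has Br5 with a charge of -0.47 e at the transition state. For the attacking atom the path starts with N3 with a charge of -0.23 e at the reactant end of the path, and the transition state has N3 with a charge of -0.12 e at the transition state.

Now the energy side of the step. Unless something else is named, an energy here is an electronic energy at ωB97M-V/def2-TZVP on geometries from B3LYP-D3(BJ)/ma-def2-SVP (with p functions on hydrogen) in a conductor-like polarizable continuum model of acetonitrile, and a barrier is counted from the separated molecules; the geometries were optimised in that medium too.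

The frontier orbitals come before the barrier. Partner A brings the HOMO of partner A at -6.0 eV at B3LYP-D3(BJ)/ma-def2-SVP (with p functions on hydrogen) and the LUMO of partner A at -0.2 eV at B3LYP-D3(BJ)/ma-def2-SVP (with p functions on hydrogen). Partner B brings the HOMO of partner B at -8.3 eV at B3LYP-D3(BJ)/ma-def2-SVP (with p functions on hydrogen) and the LUMO of partner B at -1.8 eV at B3LYP-D3(BJ)/ma-def2-SVP (with p functions on hydrogen). The gap from the HOMO of partner B to the LUMO of partner A at B3LYP-D3(BJ)/ma-def2-SVP (with p functions on hydrogen), 8.1 eV, is larger than the gap from the HOMO of partner A to the LUMO of partner B at B3LYP-D3(BJ)/ma-def2-SVP (with p functions on hydrogen), 4.1 eV.

Then the cost of deforming each partner. The electronic distortion energy of partner A at B3LYP-D3(BJ)/ma-def2-SVP (with p functions on hydrogen) in a conductor-like polarizable continuum model of acetonitrile, 0.8 kcal/mol, is smaller than that of partner B, 18.6 kcal/mol. Between the deformed partners the calculation finds an electronic interaction energy of -16.9 kcal/mol between the two distorted partners at the transition state at B3LYP-D3(BJ)/ma-def2-SVP (with p functions on hydrogen) in a conductor-like polarizable continuum model of acetonitrile. The 0.8 kcal/mol of electronic energy to distort partner A, the 18.6 kcal/mol of electronic energy to distort partner B and the electronic interaction energy of -16.9 kcal/mol between them add up to the barrier of 2.5 kcal/mol in electronic energy above the separated molecules at B3LYP-D3(BJ)/ma-def2-SVP (with p functions on hydrogen) in a conductor-like polarizable continuum model of acetonitrile.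

The last number to write down is an 11.3 kcal/mol barrier in electronic energy above the separated molecules at ωB97M-V/def2-TZVP//B3LYP-D3(BJ)/ma-def2-SVP (with p functions on hydrogen) in a conductor-like polarizable continuum model of acetonitrile. The blind forecast of 18.0 kcal/mol for the barrier in electronic energy above the separated molecules at ωB97M-V/def2-TZVP//B3LYP-D3(BJ)/ma-def2-SVP (with p functions on hydrogen) in a conductor-like polarizable continuum model of acetonitrile was 6.7 kcal/mol too high.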